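`CC(=O)[C:1]1=[C:6](C(C)(C)C)[O:7][C:4](=[O:8])[C:2]1=[O:10]>>CC(=O)[C:1]([C:6](C(C)(C)C)=[O:7])=[C:2]=[O:10].[C-:4]#[O+:8]`

`CC(C)(C)[C:6]1=[C:1](c2cccnc2)[C:2](=[O:10])[C:4](=[O:8])[O:7]1>>CC(C)(C)[C:6]([C:1](c1cccnc1)=[C:2]=[O:10])=[O:7].[C-:4]#[O+:8]`

Read from left to right, both reactions drawn here are of one class: each is a loss of carbon monoxide from a furan-2,3-dione to an alpha-oxoketene.

The single change between the two structures is the group on C1. The acetyl member carries an acetyl group there, and the 3-pyridyl member carries a pyridine ring, attached through a ring carbon with one carbon between it and the ring nitrogen. The rest of the drawing is common to both. Each reactant is a five-membered ring of four carbon atoms and one oxygen atom. Going round it, C1 is double-bonded to C6, which bears a tert-butyl group and is bonded to the ring oxygen O7. O7 is bonded to the carbonyl carbon C4, whose oxygen is O8; C4 is bonded to a second carbonyl carbon, C2, whose oxygen is O10; and C2 is bonded back to C1.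

In the reaction as drawn, two bonds break, O7-C4 and C4-C2, and the ring opens. C4 departs with O8 as carbon monoxide, and C4-O8 rises to a triple bond. In the remaining chain, C2-C1 rises to a double bond, C1-C6 drops to a single bond and O7-C6 rises to a double bond. The organic product of each member is a ketene, with C1, C2 and O10 as its cumulated unit, and C1 also bears the tert-butyl ketone carbonyl. The varied group stays on C1, an atom in neither broken bond, and C1 stands next to C2, which loses C4-C2.

At 1.0 kcal/mol or less a gap counts as too close to call; both members' barriers are counted from the reactant at its lowest located minimum; electronic energy and the level B3LYP-D3(BJ)/def2-SVP hold for every barrier here; both media are asked on one set of geometries, optimised in the gas phase. For the acetyl member the barrier in the gas phase is 33.2 kcal/mol, for the 3-pyridyl member it is 34.2 kcal/mol: the two lie 1.0 kcal/mol apart, too close to call. In a conductor-like polarizable continuum model of toluene the calculation gives 34.6 kcal/mol for the acetyl member and 36.0 kcal/mol for the 3-pyridyl member; the acetyl member's is the lower by 1.4 kcal/mol. Between the gas phase and the conductor-like model of toluene the two barriers move by +1.4 kcal/mol (the acetyl member) and +1.8 kcal/mol (the 3-pyridyl member); taken as the 3-pyridyl member's barrier less the acetyl member's, the gap is +1.0 kcal/mol in the gas phase and +1.4 kcal/mol in the conductor-like model of toluene, a move of 0.4 kcal/mol. Among 345 counted pairs that 238 reactions of the class form, the sizes of the moves have these medians: 1.6 kcal/mol for a barrier, 0.2 kcal/mol for a gap; for eight of ten gaps the move is 0.5 kcal/mol or less; of the 196 pairs whose gap is called in the gas phase, the order is kept in the conductor-like model of toluene by 185, turned round by none and too close to call for 11; this pair is one of those counted. Should a further pair of this class come up, what the gap is in the gas phase serves as the estimate in the conductor-like model of toluene, and 0.5 kcal/mol is what eight of ten keep within; the barriers themselves move at least twice as far: 1.6 kcal/mol in the median against 0.2 kcal/mol; these numbers are on the change of medium alone, not on how true the continuum model is. Here the gap moves by 0.4 kcal/mol and so lies within the 0.5 kcal/mol that eight of ten keep; in the gas phase the two are too close to call; in the conductor-like model of toluene the acetyl member has the lower barrier.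

How often such an estimate holds was counted on some computed cases of the class; for further cases it may hold less often.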